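Which bonds change in the step `O=C[C@@:7]1(C(F)(F)F)[CH2:1][C:2](=O)[O:6]1>>O=C[C:7](C(F)(F)F)=[CH2:1].O=[C:2]=[O:6]`, what sits at its reacting atoms, and how high is its barrier?

Two bonds have to break, C1-C2 and C7-O6, and no bond is made between atoms that were unbonded in the reactant. The step drawn here, read from left to right, is a loss of carbon dioxide from a beta-lactone ([2+2] cycloreversion to an alkene).

The reactant holds a four-membered ring: C7 is joined to C1, C1 to C2, C2 to O6, and O6 back to C7. C2 is the carbonyl carbon of the ester link in that ring; it bears a doubly bonded oxygen outside the ring and carries no hydrogen. O6 is the ring oxygen, the one atom between C2 and C7. C1 is a methylene carbon with two hydrogens, lying between C7 and C2. C7 carries no hydrogen: its four neighbours are O6, C1, the carbon of a formyl group and the carbon of a trifluoromethyl group, and it is drawn as a stereocentre. The formyl and trifluoromethyl groups have no bond that changes, and both stay on C7. The two bonds that break lie opposite each other in the ring. The two other ring bonds, C1-C7 and O6-C2, each rise to a double bond. The products have no ring: C1-C7 is the new double bond of an alkene, with a methylene at the C1 end and the formyl and trifluoromethyl groups at the C7 end, and O6-C2 is the new double bond of carbon dioxide, in which C2 now bears two doubly bonded oxygens.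

Geometries from B3LYP-D3(BJ)/def2-SVP; on them electronic energies in the gas phase, barriers from the reactant at its lowest located minimum. At M06-2X/def2-TZVP this step's barrier is 48.7 kcal/mol, at ωB97M-V/def2-TZVP 47.4 kcal/mol: a move by -1.3 kcal/mol. Its class, 166 steps computed alike, has a median of -0.6 kcal/mol for that change, with eight of ten from -1.2 kcal/mol to 0.0 kcal/mol: this step lies under the lower end of that span. For a next step of this class computed alike: add the class's median to the barrier at M06-2X/def2-TZVP and allow for 0.6 kcal/mol: so near the sum came to the barrier at ωB97M-V/def2-TZVP in eight of ten or more of these steps. For this step the sum is 48.1 kcal/mol and the barrier at ωB97M-V/def2-TZVP 47.4 kcal/mol: 0.7 kcal/mol apart, outside the allowance.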